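In `C[Si](C)(C)C[C:8](=[CH2:3])[CH2:7][O:1][C:9]#[N:4]>>C[Si](C)(C)C[C:8]([CH2:3][N:4]=[C:9]=[O:1])=[CH2:7]` the bonds to make and break are these: N4-C3 forms and O1-C7 breaks. The reactant is built on a three-carbon allyl unit, C7, C8 and C3. C3 is a terminal methylene, double-bonded to C8. C7 is a methylene as well, singly bonded to C8, and it carries O1. O1 is joined to C9, and C9 is triple-bonded to N4: a cyano group on oxygen, which makes the molecule a cyanate. C8, the middle allyl carbon, bears a trimethylsilylmethyl group, a methylene joined to a silicon atom with three methyl groups on it. At the transition state the reacting atoms form a ring of six: O1, C7, C8, C3, N4 and C9. In this one step C7-C8 rises to a double bond and C8-C3 drops to a single bond. On the other side of the ring, C9-O1 rises to a double bond and N4-C9 goes from triple to double. The product is an isocyanate: C3 is now a methylene on nitrogen, and C7 is the new terminal methylene.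

The numbers of 34 reactions of our own computing, each, as drawn, a [3,3]-sigmatropic rearrangement of an allylic cyanate or thiocyanate to an isocyanate or isothiocyanate, stand together on a card (a summary in numbers, counted over reactions of one class) of this reaction's class; they all start from an allyl cyanate. From member to member of the card the group on the middle allyl carbon of the cyanate changes; as drawn they differ in nothing else. Electronic energies throughout, at ωB97M-V/def2-TZVP//B3LYP-D3(BJ)/def2-SVP in the gas phase; barriers are measured from the minimum at the reactant end of the path. The card's barriers have a median of 20.0 kcal/mol; eight of ten lie between 18.8 kcal/mol and 23.4 kcal/mol. On its own members, one left out at a time, the card's estimate errs by 1.3 kcal/mol on the mean and stays within two kcal/mol for 79% of them. Estimated from the other members alone, this reaction's barrier is 20.1 kcal/mol. This reaction's own calculation finds a barrier of 20.0 kcal/mol. This barrier lies inside the span in which eight of ten of the card's barriers lie. By 0.1 kcal/mol the estimate is too high: a miss smaller than the card's mean error, 1.3 kcal/mol. At the saddle point, for N4-C3 the card's middle eight tenths run from 2.33 Å to 2.44 Å, the card's estimate is 2.41 Å, the calculated length 2.46 Å; for O1-C7 the card's middle eight tenths run from 1.97 Å to 2.07 Å, the card's estimate is 2.02 Å, the calculated length 2.05 Å.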